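`C[C:5]#[N+:9][S-:3].C/[CH:7]=[N:2]/c1ccccc1`

Let us start with what both reactions share. The imine `C/[CH:7]=[N:2]/c1ccccc1` is the same partner each time, with its double bond between C7 and N2, a phenyl ring on N2 and a methyl group on C7. It meets a linear three-atom chain, C5, N9, S3, with a formal positive charge on N9 and a formal negative charge on S3. We draw the methyl case on the board as `C[C:5]#[N+:9][S-:3].C/[CH:7]=[N:2]/c1ccccc1>>C[C:5]1=[N:9][S:3][C@@H:7](C)[N:2]1c1ccccc1`. Two bonds form, C5-N2 and S3-C7, and a five-membered ring closes. N2-C7 drops to a single bond, and C5-N9 is drawn triple on the left and double on the right. In the product, C5 sits between N9 and N2, S3 sits between N9 and C7, and C7 closes back to N2.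

What differs is one group on C5: a methyl group in `C[C:5]#[N+:9][S-:3]` and a hydrogen in `[CH:5]#[N+:9][S-:3]`. C5 gains a bond, the new one to N2. The change therefore sits directly on a reacting atom. What does this do to the barrier? Does the bond at C5 respond at the transition state, or the bond at the other end of the chain? Where does the charge go?

Let us fix our terms: the level is ωB97M-V/def2-TZVP//B3LYP-D3(BJ)/def2-SVP in the gas phase and the energies are given in electronic energy, unless something else is named; a barrier is counted from the separated molecules. In the calculation, the barrier in electronic energy above the separated molecules at ωB97M-V/def2-TZVP//B3LYP-D3(BJ)/def2-SVP in the gas phase of the methyl member lies 1.1 kcal/mol below that of the hydrogen member. The methyl member has a barrier of 1.7 kcal/mol in electronic energy above the separated molecules at ωB97M-V/def2-TZVP//B3LYP-D3(BJ)/def2-SVP in the gas phase for the methyl member. The hydrogen member comes to a barrier of 2.7 kcal/mol in electronic energy above the separated molecules at ωB97M-V/def2-TZVP//B3LYP-D3(BJ)/def2-SVP in the gas phase for the hydrogen member.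

Now we look at the two saddle points, and for these, by bond order is meant the Wiberg bond order in the IAO basis, by charge the IAO charge, at B3LYP-D3(BJ)/def2-SVP. As for their place on the path, the transition state is early in both members. We begin with the bond at the changed carbon, C5-N2, then turn to S3-C7, and we add the two remaining reacting atoms, S3 and C7, to the comparison. Here the two members are about the same in the C5-N2 distance, the charge on S3 and the charge on C7, all at the transition state. What about the new bond at the other end of the chain? The optimised structures give this contrast: S3-C7 at the transition state of the hydrogen member, 2.89 Å, is longer than that bond at the transition state of the methyl member, 2.73 Å. How evenly do the two new bonds change in the methyl member? In the calculation, C5-N2 and S3-C7 are about equally far along at the transition state of the methyl member.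

Next we write the charges beside the two atoms of the bond at the changed carbon. The charge on C5 at the transition state of the hydrogen member, 0.01 e, is more negative than that at the transition state of the methyl member, 0.19 e. The nitrogen partner comes next, and the charge on N2 at the transition state of the methyl member, -0.26 e, is more negative than that at the transition state of the hydrogen member, -0.23 e.

Where does the step end once the ring is closed? The reaction energy in electronic energy between the separate, relaxed molecules of the two sides at ωB97M-V/def2-TZVP//B3LYP-D3(BJ)/def2-SVP in the gas phase for the hydrogen member, -49.1 kcal/mol, is lower than that for the methyl member, -44.9 kcal/mol.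

Back to the barriers for a closing line on the board: the barrier in electronic energy above the separated molecules at B3LYP-D3(BJ)/def2-SVP in the gas phase for the hydrogen member, -1.2 kcal/mol, is higher than that for the methyl member, -2.4 kcal/mol.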